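Which bonds have to change in `C[Si](C)(C)C[C@H:8]1[CH:4]=[N:2][CH2:6]1>>C[Si](C)(C)C/[CH:8]=[CH:4]/[N:2]=[CH2:6]`? C8-C6 breaks. C8-C4 rises to a double bond. N2-C6 rises to a double bond. C4-N2 drops to a single bond. Does any pair of atoms that stands apart in the reactant become bonded? Read the labels and the answer is plain: every pair on that list is already bonded in the reactant, and only C8-C6 comes apart.

Check the reactant itself, `C[Si](C)(C)C[C@H:8]1[CH:4]=[N:2][CH2:6]1`. It holds a ring of four atoms, three carbons and one nitrogen, with one double bond in the ring. C8 carries the trimethylsilylmethyl group, and C4 and C6 are its two ring neighbours. N2 sits between C4 and C6. Check the product too, `[CH2:6]=[N:2]/[CH:4]=[CH:8]/C[Si](C)(C)C`. It has no ring: the chain runs C8, C4, N2, C6, with a double bond at each end of it, a methylene end at C6 and the silicon group still on C8.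

As drawn, from left to right, this step is a four-electron ring opening of a 1-azetine.

What the drawings cannot say is where the transition state lies, how high the barrier is, and in how many stages the bonds change. What follows is electronic energy at B3LYP-D3(BJ)/def2-SVP in the gas phase wherever nothing else is named, with each barrier counted from the minimum at the reactant end of the path. By bond order is meant the Wiberg bond order in the IAO basis.

Now the bond that breaks. C8-C6 is the one to watch, the single link whose loss opens the ring. How long is C8-C6 near the start of the stretch in which it changes, and how much energy stands there? At 4% of the stretch of the path in which the bonds change the electronic energy at B3LYP-D3(BJ)/def2-SVP in the gas phase is 14.3 kcal/mol above the minimum at the reactant end of the path, with C8-C6 at 1.74 Å (bond order 0.92).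

Where on the path is the summit? The transition state lies at 43% of the stretch of the path in which the bonds change. What has become of C8-C6 there? At 43% of the stretch of the path in which the bonds change the electronic energy at B3LYP-D3(BJ)/def2-SVP in the gas phase is 30.0 kcal/mol above the minimum at the reactant end of the path, with C8-C6 at 2.10 Å (bond order 0.60). At 43% of that stretch the path is not yet at its end: the energy there lies 38.7 kcal/mol above the minimum at the product end of the path. The calculation assigns the step a reaction energy of -8.7 kcal/mol in electronic energy between the minima at the two ends of the path at B3LYP-D3(BJ)/def2-SVP in the gas phase.

How high is the barrier of this step? The calculation gives a barrier of 30.0 kcal/mol in electronic energy above the minimum at the reactant end of the path at B3LYP-D3(BJ)/def2-SVP in the gas phase. Beside it the calculation sets a barrier of 33.2 kcal/mol in electronic energy above the minimum at the reactant end of the path at ωB97M-V/def2-TZVP//B3LYP-D3(BJ)/def2-SVP in the gas phase.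

Where is C8-C6 halfway through its change? C8-C6 is half changed at 48% of the stretch of the path in which the bonds change. How far have the bond changes come at the transition state? Judged by how far the bond changes have come, the transition state is central. And in how many stages do they change? Along the path the bonds change in one stage.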